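Bonds to make and break, reading `COC(=O)C1=C(C(F)(F)F)[C@H:8]2[N:9]=[N:3][C@:4]1(C)[N:2]=[N:6]2>>COC(=O)c1c(C(F)(F)F)[cH:8][n:9][n:3][c:4]1C.[N:6]#[N:2]`: C4-N2 and N6-C8 break, and no new bond joins atoms that start out unbonded.

The step drawn here, read from left to right, is a retro-Diels-Alder loss of dinitrogen from the bicyclic adduct of an azine and an alkyne.

Left side, one molecule, `COC(=O)C1=C(C(F)(F)F)[C@H:8]2[N:9]=[N:3][C@:4]1(C)[N:2]=[N:6]2`: a bicycle of eight skeleton atoms, with C4 and C8 as its bridgeheads and three bridges of two atoms each between them. One bridge is N2-N6, drawn as a double bond, with N2 attached to C4 and N6 attached to C8. The second bridge is N3-N9, also drawn double, with N3 on C4 and N9 on C8. The third is a carbon-carbon double bond. C4 carries a methyl group and C8 carries a hydrogen. The bridge carbon attached to C4 bears the methyl ester, and the bridge carbon attached to C8 bears the trifluoromethyl group. Both bridgeheads are drawn as stereocentres.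

Right side, two molecules. One is `COC(=O)c1c(C(F)(F)F)[cH:8][n:9][n:3][c:4]1C`, a pyridazine: a six-membered ring with N3 and N9 as its adjacent nitrogens, and no stereocentre anywhere. The other is `[N:6]#[N:2]`, dinitrogen, made of N2 and N6, and N2-N6 rises to a triple bond. Write the new ring with alternating single and double bonds, keeping the carbon-carbon double bond in place: C4-N3 and C8-N9 gain double-bond character, and N9-N3 drops to a single bond.

The two reaction energies told here are taken between the separate, relaxed molecules of the two sides, as the product side's energy less the reactant side's; the geometries, the harmonic frequencies and the energies all come from one level, B3LYP-D3(BJ)/def2-SVP in the gas phase; in this class one molecule becomes two; each species counts as an ideal gas at 1 atm, 298.15 K. This step has an electronic reaction energy of -56.7 kcal/mol; in free energy it stands at -70.0 kcal/mol: a correction of -13.3 kcal/mol. One molecule ends as two, so vibration has turned into free motion: the entropy term alone comes to -12.4 kcal/mol; beside the entropy term stands -0.9 kcal/mol of zero-point energy and thermal enthalpy. Over all 8,144 computed steps in which one molecule becomes two, whatever their class, none larger than 24 non-hydrogen atoms, the corrections have their median at -15.1 kcal/mol; -17.1 kcal/mol to -13.3 kcal/mol holds four in five; so a step of no known class is estimated by its electronic reaction energy less 15.1 kcal/mol, with 2.0 kcal/mol as the margin. The margin is too narrow for some kinds of splitting, though, which take off about 18 kcal/mol. Set apart as this class, 44 counted steps show a median correction of -13.4 kcal/mol, with -14.2 kcal/mol to -13.1 kcal/mol for four in five; this step lies inside that range. For a further step of the class: take 13.4 kcal/mol off its electronic reaction energy to obtain the one in free energy; margin 0.8 kcal/mol, as far as that range reaches from the median; the two margins come from how far the corrections scatter; the error of the level itself is in neither. The coarser rule, worked on this step, gives -71.8 kcal/mol where the calculation has -70.0 kcal/mol: 1.8 kcal/mol apart, inside the coarser rule's margin of 2.0 kcal/mol. By the class's median, -56.7 kcal/mol less 13.4 kcal/mol, the estimate for this step is -70.1 kcal/mol: a gap of 0.1 kcal/mol to the computed -70.0 kcal/mol, inside the class's margin of 0.8 kcal/mol; here the class's rule comes nearer.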